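`c1ccc(/[CH:6]=[CH:4]/[CH2:5][SiH3:1])nc1>>c1ccc([C@H:6]([SiH3:1])[CH:4]=[CH2:5])nc1`

`FC(F)(F)c1ccc(/[CH:6]=[CH:4]/[CH2:5][SiH3:1])cc1>>FC(F)(F)c1ccc([C@@H:6]([CH:4]=[CH2:5])[SiH3:1])cc1`

The two reactions drawn here belong to one class: read from left to right, each is a 1,3-silyl shift of an allylsilane.

One change between the two structures: the group on C6, a pyridine ring joined through its carbon next to the ring nitrogen in the 2-pyridyl member, and a benzene ring carrying a trifluoromethyl group in the 4-(trifluoromethyl)phenyl member. The rest of the drawing is identical. Each reactant is an allylsilane built on a three-carbon chain: C5 is a methylene carrying the silyl group, whose silicon is Si1; C4 is the middle carbon; C6 is the alkene carbon at the other end, double-bonded to C4. In both members Si1-C6 forms and Si1-C5 breaks, C4-C6 drops to a single bond, and C5-C4 rises to a double bond. Note for later: the changed group sits directly on C6, an atom that picks up a bond to silicon. In the 4-(trifluoromethyl)phenyl member the trifluoromethyl group itself is further off, para to the ring carbon bonded to C6. Each product is again an allylsilane: C6 now carries silicon, one hydrogen and the ring, and C4 and C5 make up a terminal vinyl group on it. C6 is a stereocentre in both products, each drawn as a single enantiomer.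

No lower barrier is named where the two lie within 1.0 kcal/mol; the level and the medium stay the same throughout: B3LYP-D3(BJ)/def2-SVP, in the gas phase; each structure is optimised at B3LYP-D3(BJ)/def2-SVP, and the harmonic frequencies are computed on it at the same level; either member's barrier starts from the reactant at its lowest located minimum; 298.15 K and 1 atm, ideal gas, are the conditions of the free energies.

For the 2-pyridyl member the barrier in electronic energy is 45.2 kcal/mol, for the 4-(trifluoromethyl)phenyl member it is 47.5 kcal/mol, a gap of 2.3 kcal/mol with the 2-pyridyl member as the lower.

In free energy the barrier is 45.5 kcal/mol for the 2-pyridyl member and 48.1 kcal/mol for the 4-(trifluoromethyl)phenyl member; between the two lies a gap of 2.6 kcal/mol, the 2-pyridyl member being the lower.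

From electronic energy to free energy the 2-pyridyl member's barrier moves by +0.3 kcal/mol and the 4-(trifluoromethyl)phenyl member's by +0.6 kcal/mol; taken as the 4-(trifluoromethyl)phenyl member's barrier less the 2-pyridyl member's, the gap is +2.3 kcal/mol in electronic energy and +2.6 kcal/mol in free energy, a move of 0.3 kcal/mol.

Across 245 counted pairs of 186 reactions in this class, the median size of a barrier's move is 0.4 kcal/mol, that of a gap's move 0.3 kcal/mol; 0.6 kcal/mol or less holds for eight of ten gaps; of the 158 pairs whose gap is called in electronic energy, the order is kept in free energy by 145, turned round by none and too close to call for 13; the count holds this pair too.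

For a further pair of this class, carry the gap over from electronic energy to free energy unchanged and allow 0.6 kcal/mol, which covers eight cases of ten; a single barrier moves further, though by less than twice as much: 0.4 kcal/mol in the median against 0.3 kcal/mol; these numbers leave aside how near the harmonic treatment comes to the truth.

The gap of this pair moves by 0.3 kcal/mol, which lies within the 0.6 kcal/mol of eight in ten; the order of the two holds, with the 2-pyridyl member the lower in electronic energy as in free energy.

How often such an estimate holds was counted on some computed cases of the class; for further cases it may hold less often.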